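`[CH2:2]=[S+:4][O-:9].O=C(C1CC1)[CH:6]=[CH2:3]`

Which bonds are new and which are gone when the two molecules of this step join into one?

The ring of atoms in which the bonds change holds five atoms, C2, S4, O9, C3 and C6, in the reaction `[CH2:2]=[S+:4][O-:9].O=C(C1CC1)[CH:6]=[CH2:3]>>O=C(C1CC1)[C@H:6]1[CH2:2][S:4][O:9][CH2:3]1`. As drawn, from left to right, this step is a 1,3-dipolar cycloaddition of a sulfine (a thiocarbonyl oxide) to an alkene.

On the left stand two molecules. The sulfine `[CH2:2]=[S+:4][O-:9]` is a chain of three atoms: C2 is a methylene end, double-bonded to S4, and S4 carries a formal positive charge while O9 carries a formal negative one. The alkene `O=C(C1CC1)[CH:6]=[CH2:3]` is cyclopropyl vinyl ketone: its double bond C6-C3 ends in the methylene carbon C3, and C6 bears the carbonyl group, whose carbon carries the cyclopropyl ring. On the right stands one molecule, `O=C(C1CC1)[C@H:6]1[CH2:2][S:4][O:9][CH2:3]1`, a five-membered ring with sulfur and oxygen adjacent. Two bonds form: C2-C6 joins the methylene end of the sulfine to the alkene carbon that bears the carbonyl group, and O9-C3 joins the sulfine oxygen to the methylene end of the alkene. The double bond between C2 and S4 is gone, as C2-S4 drops to a single bond, and C6-C3 drops to a single bond as well. The product as drawn carries no formal charge on S4 or O9. C6 is drawn as a stereocentre in the product.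

Throughout this class two molecules become one; the geometries, the harmonic frequencies and the energies all come from one level, B3LYP-D3(BJ)/def2-SVP in the gas phase; both reaction energies are taken between the separate, relaxed molecules of the two sides, the reactant side's energy being taken off the product side's; free energies are for ideal gases at 298.15 K, each species at 1 atm. This step has an electronic reaction energy of -44.0 kcal/mol; in free energy it stands at -26.2 kcal/mol: a correction of +17.8 kcal/mol. Two molecules end as one, so free motion has turned into vibration: the entropy term alone comes to +13.7 kcal/mol; zero-point energy and thermal enthalpy make up the other +4.1 kcal/mol of the correction. For the 22,021 computed steps of whatever class in which two molecules become one, the largest with 28 non-hydrogen atoms, the correction has a median of +18.1 kcal/mol, and four in five lie between +16.1 kcal/mol and +19.7 kcal/mol; where no class is known, add 18.1 kcal/mol to the electronic reaction energy and keep a margin of 2.0 kcal/mol. That count is mostly of cycloadditions, though, and a whole class of any kind can lie outside its margin, often at about 15 kcal/mol. The 512 steps counted for this class have their median correction at +18.6 kcal/mol, and four in five of the corrections lie between +17.7 kcal/mol and +19.7 kcal/mol; this step lies inside that range. For a further step of the class: add 18.6 kcal/mol to its electronic reaction energy to obtain the one in free energy; margin 1.1 kcal/mol (how far that range reaches from its median); the two margins come from how far the corrections scatter; the error of the level itself is in neither. For this step the coarser estimate is -25.9 kcal/mol, the computed value -26.2 kcal/mol: 0.3 kcal/mol away, inside the coarser rule's margin of 2.0 kcal/mol. The class's rule, worked likewise: -44.0 kcal/mol plus 18.6 kcal/mol gives -25.4 kcal/mol, 0.8 kcal/mol from the computed -26.2 kcal/mol, inside the class's margin of 1.1 kcal/mol; here the coarser rule comes nearer. A basis as small as def2-SVP describes oxidised sulfur poorly. B3LYP-D3(BJ)/def2-SVP puts this step's electronic reaction energy too low: on the same geometries ωB97M-V/def2-TZVP gives -35.2 kcal/mol.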